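Look first at what is drawn. The methoxymethyl member runs `CO[c:6]1[cH:1][cH:8]o[cH:4]1.COCC[CH:7]=[O:9]>>COCC[C@@H:7]1[C@@H:8]2O[C@@H:4]([C:6](OC)=[CH:1]2)[O:9]1`. The furan `CO[c:6]1[cH:1][cH:8]o[cH:4]1` carries a methoxy group on C6, and C6 is bonded to C4 and C1. The aldehyde partner is `COCC[CH:7]=[O:9]` in this member and `[O:9]=[CH:7]CF` in the fluoro member. Both are the same at the reacting end, and the one change is the chain on the aldehyde carbon C7, an atom that gains a bond. In the fluoro member a fluorine stands one carbon away from C7. In the methoxymethyl member an ether oxygen stands two carbons away from C7. Two bonds form, C8-C7 and C4-O9, and C7-O9 drops to a single bond.

The forecaster reasoned that the methoxy group would push electrons into the ring, and it thought the pull of the aldehyde would then decide the matter. The forecaster judged that a fluorine one carbon from C7 would draw hard on the carbonyl and would make C7 more positive. It thought the ether oxygen would be too far off for much pull, and it expected that aldehyde to behave like a plain alkyl one. The forecaster expected the fluoro member to have the lower barrier, by a moderate gap.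

Energies are given in electronic energy at ωB97M-V/def2-TZVP//B3LYP-D3(BJ)/def2-SVP in the gas phase and a barrier is counted from the separated molecules, unless something else is named. The blind forecast that the fluoro member would have the lower barrier holds: the barrier in electronic energy above the separated molecules at ωB97M-V/def2-TZVP//B3LYP-D3(BJ)/def2-SVP in the gas phase for the methoxymethyl member, 25.1 kcal/mol, is higher than that for the fluoro member, 20.9 kcal/mol. Next, the two barriers set against each other: the barrier in electronic energy above the separated molecules at ωB97M-V/def2-TZVP//B3LYP-D3(BJ)/def2-SVP in the gas phase of the methoxymethyl member lies 4.2 kcal/mol above that of the fluoro member. The blind forecast of 2.5 kcal/mol for the gap by which the fluoro member would lie below the other, both barriers taken in electronic energy above the separated molecules at ωB97M-V/def2-TZVP//B3LYP-D3(BJ)/def2-SVP in the gas phase, came out 1.7 kcal/mol too small, which counts as a hit.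

Now the transition states. Take C8-C7, on the carbon that bears the varied chain, and then C4-O9. The bond orders are of Wiberg's kind, in the IAO basis, at B3LYP-D3(BJ)/def2-SVP. At the transition state of the methoxymethyl member, C8-C7 is further along than C4-O9, and at the transition state of the fluoro member, C8-C7 is further along than C4-O9. Placed side by side, the two members are about the same in the C8-C7 distance, the C4-O9 distance, the share of its change in bond order that C8-C7 has made and the share of its change in bond order that C4-O9 has made, all at the transition state. Along the path, the transition state is central in both members.

The step ends in a bridged ring system with a double bond between C1 and C6: `COCC[C@H]1O[C@H]2O[C@@H]1C=C2OC` for the methoxymethyl member and `COC1=C[C@@H]2O[C@H]1O[C@H]2CF` for the fluoro member. For the step as a whole, the reaction energy in electronic energy between the separate, relaxed molecules of the two sides at ωB97M-V/def2-TZVP//B3LYP-D3(BJ)/def2-SVP in the gas phase for the fluoro member, -7.5 kcal/mol, is lower than that for the methoxymethyl member, -4.6 kcal/mol. Last, a second reading of the two barriers: the barrier in electronic energy above the separated molecules at B3LYP-D3(BJ)/def2-SVP in the gas phase for the fluoro member, 18.1 kcal/mol, is lower than that for the methoxymethyl member, 22.4 kcal/mol.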